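Which bonds change, and between which named atoms, in the step `CN(C)C(=O)[C:9]1=[CH:1][CH2:3][C:11](C)=[CH:5][CH2:6]1>>CN(C)C(=O)[c:9]1[cH:6][cH:5][c:11](C)[cH:3][cH:1]1.[H][H]`?

As drawn, from left to right, this step is a loss of dihydrogen from a cyclohexa-1,4-diene to an arene.

The reacting carbons are C3 and C6, the two methylene carbons of the diene, and neither bears a substituent other than hydrogen. C6 is bonded to C9, which carries the dimethylamide group through its carbonyl carbon, and to C5, which bears one hydrogen. C3 is bonded to C11, which carries the methyl group, and to C1, which bears one hydrogen. The ring of the diene has six carbons, and its double bonds are C9-C1 and C5-C11. Each methylene carbon holds one named hydrogen, H6 on C6 and H3 on C3. The bonds H6-C6 and C3-H3 break, and H6-H3 forms, which gives dihydrogen beside the arene. In the arene, C6-C5, C6-C9, C11-C3 and C3-C1, single in the diene, gain double-bond character, while C5-C11 and C1-C9, double in the diene, become ring bonds of the arene.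

The zero of every barrier is the reactant at its lowest located minimum; one level serves throughout, B3LYP-D3(BJ)/def2-SVP, and the energies are electronic; the structures are the gas-phase ones throughout, and a solvent model is laid on them in single-point calculations. This step's barrier stands at 45.7 kcal/mol in the gas phase and at 45.6 kcal/mol in a conductor-like polarizable continuum model of toluene; the shift with the change of medium is -0.1 kcal/mol. Among the steps counted for the class, 117 in all, a median shift of -0.2 kcal/mol is found, and a span of -0.3 kcal/mol to -0.1 kcal/mol for eight of ten; this step, itself counted, lies at the upper edge of that span. With a further step of the class in view, its barrier in the gas phase less 0.2 kcal/mol stands for the one in the conductor-like model of toluene, in most cases within 0.1 kcal/mol, the span's greatest distance from the median; no error of a continuum model is in that margin, only the spread of the shift. Taking this step as the case, 45.7 kcal/mol less 0.2 kcal/mol is 45.5 kcal/mol; the barrier computed in the conductor-like model of toluene is 45.6 kcal/mol; the gap, 0.1 kcal/mol, lies inside the margin; the barrier in the gas phase, left as it is, lies just as far from the value computed in the conductor-like model of toluene, 0.1 kcal/mol.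

How often such an estimate holds was counted on some computed cases of the class; for further cases it may hold less often.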